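What can be read off the drawing before any number is asked for? The reactant is `[H]/N=[C:4](\[N:3]=[C:8]=O)[CH:2]=C`. C4 carries three groups: an imino nitrogen with its hydrogen, the vinyl group through C2, and the isocyanato group through N3. N3 is bonded to C8, and C8 bears the oxygen.

Two ways lead away from this one structure. Channel 1 is `[H]/N=[C:4](\[N:3]=[C:8]=O)[CH:2]=C>>C=[CH:2][C:8](=O)[N:3]=[C:4]=N`. Here C2-C8 forms and C4-C2 breaks, and the product is a single molecule in which the vinyl group sits on the carbonyl carbon. The reacting atoms C4, N3, C8 and C2 make a ring of four atoms at the transition state. Channel 2 is `[H]/N=[C:4](\[N:3]=[C:8]=[O:6])[CH:2]=C>>[O+:6]#[C-:8].C=[CH:2][N:3]=[C:4]=N`. Here C2-N3 forms, while N3-C8 and C4-C2 break, and carbon monoxide is set apart from `C=[CH:2][N:3]=[C:4]=N`. Common to both is the loss of C4-C2. What differs is the atom that receives C2 and whether the isocyanate unit stays whole.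

What would one think without a computer? The forecaster reasoned that C8 should accept a migrating carbon readily. It reasoned that the imino nitrogen could feed electrons toward N3 as the vinyl group leaves. The forecaster thought that the new bond to the carbonyl carbon would repay the lost one. For channel 2 the forecaster pictured a tighter three-atom arrangement, and it argued that giving up a partly double nitrogen-carbon bond would add to the price. The forecaster expected that channel 1 would have the lower barrier, with a clear gap between the two.

Before an energy can mean anything, its convention has to be known: barriers are counted from the reactant as the data set optimised it on its own; unless something else is named they are given in electronic energy, in the gas phase, at B3LYP-D3/TZVP. The energies are the RGD1 data set's own, at B3LYP-D3/TZVP; the set assigned each saddle point to its reaction with a trained classifier and reports no path followed from any of them at a DFT level; bond orders and charges are ours, at B3LYP-D3(BJ)/def2-SVP on the data set's geometries. On which channel: the blind forecast that channel 1 would have the lower barrier holds: the barrier in electronic energy at B3LYP-D3/TZVP in the gas phase (above the reactant as the data set optimised it on its own) on channel 1, 68.8 kcal/mol, is lower than that on channel 2, 90.5 kcal/mol. As for the distance between the barriers, the blind forecast of 12.0 kcal/mol for the gap by which channel 1 would lie below the other, both barriers taken in electronic energy at B3LYP-D3/TZVP in the gas phase (above the reactant as the data set optimised it on its own), came out 9.7 kcal/mol too small.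

Now the geometries, one saddle point at a time. How long are the two changing bonds in the four-atom ring? The optimised structure has C2-C8 at 1.71 Å and C4-C2 at 1.78 Å at the transition state of channel 1. Set against each other, C2-C8 at the transition state of channel 1, 1.71 Å, is shorter than C4-C2, 1.78 Å.

What does the other saddle point look like, with its three changing bonds? There the calculation finds C2-N3 at 1.88 Å and N3-C8 at 1.90 Å and C4-C2 at 1.60 Å at the transition state of channel 2. For the two bonds at N3, C2-N3 at the transition state of channel 2, 1.88 Å, and N3-C8, 1.90 Å, are about the same.

A length alone does not say how far a bond has changed, and for that a definition is needed: the bond orders are of Wiberg's kind, in the IAO basis and the charges are IAO charges, at B3LYP-D3(BJ)/def2-SVP on the data set's geometries. With it, the bonds of channel 2 can be ranked at the saddle point: at the transition state of channel 2, C2-N3 is less advanced than N3-C8, and N3-C8 is further along than C4-C2 at the transition state of channel 2. For the remaining pair, at the transition state of channel 2, C4-C2 and C2-N3 are about equally far along. Where does each saddle point stand between its two sides? By the computed bond orders, the transition state is central in both channels.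

How is the charge spread over the migrating carbon and its neighbours? Channel 1 shows -0.24 e on C2 at the transition state of channel 1, 0.36 e on C4 and 0.47 e on C8. Channel 2 shows -0.06 e on C2 at the transition state of channel 2, 0.29 e on C4 and 0.24 e on C8.

What of the product sides? In the calculation, the reaction energy in electronic energy at B3LYP-D3/TZVP in the gas phase (between the molecules of the two sides, each as the data set optimised it on its own) on channel 1, 8.2 kcal/mol, is lower than that on channel 2, 24.6 kcal/mol.

That leaves the verdict of the barriers themselves. Of the fork, channel 1 has the lower barrier of the two channels told here. The gap is stated in full: the barrier in electronic energy at B3LYP-D3/TZVP in the gas phase (above the reactant as the data set optimised it on its own) of channel 2 lies 21.7 kcal/mol above that of channel 1.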